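Given the step `CC(=O)[CH:8]=[N+:3]=[N-:5].N#C[C:2]#[C:6]C#N>>CC(=O)[C@H:8]1[N:3]=[N:5][C:6](C#N)=[C:2]1C#N`, how far along its path does the saddle point lie, and where does that place stand among the steps of its class?

The ring of atoms in which the bonds change has five members at the saddle point, running C8, N3, N5, C6, C2 and back to C8. As drawn, from left to right, this step is a 1,3-dipolar cycloaddition of a diazo compound to an alkyne. The diazo compound is `CC(=O)[CH:8]=[N+:3]=[N-:5]`. Its chain of three reacting atoms runs from C8 through N3 to N5, with a formal positive charge on N3 and a formal negative charge on N5. C8, the carbon end of that chain, carries one hydrogen and an acetyl group, which is bonded to C8 through its carbonyl carbon. The alkyne is `N#C[C:2]#[C:6]C#N`. Its triple bond joins C2 and C6, and each of these two carbons carries a cyano group, bonded through the cyano carbon. The alkyne has no hydrogen at all.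

Two bonds form between the partners. C8-C2 forms between the carbon end of the diazo compound and one alkyne carbon. N5-C6 forms between the terminal nitrogen and the other alkyne carbon. No bond breaks outright as drawn, and the remaining changes are changes of order. C8-N3 drops to a single bond. C2-C6 drops to a double bond. N3-N5 is drawn as a double bond in the reactant and in the product.

The product is `CC(=O)[C@H:8]1[N:3]=[N:5][C:6](C#N)=[C:2]1C#N`, a ring of five atoms as drawn, with its two nitrogens N3 and N5 bonded to each other. C8 is now a ring carbon with four different neighbours, namely hydrogen, the acetyl group, N3 and C2, and it is drawn as a stereocentre. C2 and C6 are joined by the ring's carbon-carbon double bond, and each keeps its cyano group. The formal charges of the diazo unit are absent from the drawn product. Of the reacting atoms, C8 bears the acetyl group, C2 and C6 bear the cyano groups, and N3 and N5 bear no substituent.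

A bond's progress is the share made of its change in Wiberg bond order from end to end of the path; the energies, electronic, in the gas phase, at B3LYP-D3(BJ)/def2-SVP, count from the complex of the two partners. The barrier comes to 18.4 kcal/mol, the reaction energy to -33.9 kcal/mol. At the saddle point C8-C2 measures 2.15 Å (bond order 0.36) and N5-C6 measures 2.29 Å (bond order 0.26). There the two forming bonds have come 29% of their way on the mean; in its class, 233 steps computed alike, the median is 27% and eight of ten lie between 23% and 30%: this step lies at the upper edge of that span. Of these steps the half with a reaction energy of -44.0 kcal/mol or under has its saddle points at a median of 25%, the other half at 28%: in this class the bonds have come less far at the saddle points of the more downhill steps; this step is of the less downhill half. From class to class: of the 87 classes computed alike, the third whose median reaction energies are the most downhill (-107.9 kcal/mol to -31.5 kcal/mol) has its classes' saddle points at a median of 27%, the middle third 39%, the third at the uphill end (-9.5 kcal/mol to +39.7 kcal/mol) 51%; this step's class, at -44.0 kcal/mol, is of the first third; for related steps textbooks know this direction, the more downhill the earlier the saddle point, as the Hammond postulate. On the same geometries the more reliable ωB97M-V/def2-TZVP gives this step a reaction energy of -41.2 kcal/mol. At ωB97M-V/def2-TZVP the median reaction energy for this step's class would be about -49 kcal/mol in place of -44.0 kcal/mol.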